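Let us take this case from the position of somebody who has only the drawing. What could the forecaster see? The reactant `C[C@@H:1]([CH:3]=O)[CH:5](O)[OH:2]`, the two products `C/C=C\O` and `O=CO`, and the list of bonds that change. What could it not see? Any energy, any distance, any bond order from the calculation.

Read the drawing with me. C1 carries a methyl group, the aldehyde carbon C3, and C5, which bears two hydroxyl groups. O2 is the oxygen of one of those hydroxyl groups. In the products O2 sits on C3, so C3-O2 forms. C1-C3 breaks and C5-O2 breaks. C5-C1 rises to a double bond. You are left with an enol and formic acid. The atoms C1, C3, O2 and C5 close a ring of four.

How did the forecast run from there? The forecaster reasoned that a whole hydroxyl group has to move across this four-membered arrangement with poor overlap between the place it leaves and the place it reaches. It expected the products to be reasonably stable, but it thought that such a transfer should be intrinsically costly. No better-aligned route was thought to be available, and the methyl group on C1 was expected to help only slightly. The forecaster concluded that the barrier would be high. For the geometry, the forecaster argued that C5-O2 should be clearly stretched but still present. It pictured the new C3-O2 contact as still long, since the carbonyl carbon would be only partly pyramidalised. With making and breaking both expected to stand near their midpoint, the forecaster judged that the transition state would be central.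

Now to the optimised saddle point, geometry before energy. Start with the bond that forms. In the product it ends as a C3-O2 distance of 1.36 Å at the product end of the path, and the saddle point has a C3-O2 distance of 1.62 Å at the transition state. For this contact, the forecast of 1.85 Å for C3-O2 was 0.23 Å too long.

What about the bond that O2 leaves? The starting structure shows a C5-O2 distance of 1.41 Å at the reactant end of the path, and the calculation finds a C5-O2 distance of 2.04 Å at the transition state. The forecast of 1.95 Å for C5-O2 was 0.09 Å too short, which counts as a hit.

The third bond of the ring is C1-C3, on which no length was committed. Here you go from a C1-C3 distance of 1.52 Å at the reactant end of the path to a C1-C3 distance of 1.73 Å at the transition state. The structure is a true saddle point with a single imaginary frequency of 598i cm-1.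

How high does it lie? One convention before any energy: barriers are counted from the minimum at the reactant end of the path; unless something else is named they are given in electronic energy, in the gas phase, at ωB97M-V/def2-TZVP//B3LYP-D3(BJ)/def2-SVP. Two other functionals on the same geometry frame the answer. One of them yields a 52.0 kcal/mol barrier in electronic energy above the minimum at the reactant end of the path at B3LYP-D3(BJ)/def2-SVP in the gas phase. Another yields a 58.1 kcal/mol barrier in electronic energy above the minimum at the reactant end of the path at M06-2X/def2-TZVP//B3LYP-D3(BJ)/def2-SVP in the gas phase. The reference value is a 55.7 kcal/mol barrier in electronic energy above the minimum at the reactant end of the path at ωB97M-V/def2-TZVP//B3LYP-D3(BJ)/def2-SVP in the gas phase. Set against it, the blind forecast of 58.0 kcal/mol for the barrier in electronic energy above the minimum at the reactant end of the path at ωB97M-V/def2-TZVP//B3LYP-D3(BJ)/def2-SVP in the gas phase was 2.3 kcal/mol too high.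

You may also ask where the path ends, and the answer is a reaction energy in electronic energy between the minima at the two ends of the path at ωB97M-V/def2-TZVP//B3LYP-D3(BJ)/def2-SVP in the gas phase that comes to 2.9 kcal/mol.

Last question: how far have the bonds come at the top? A word on the measure is needed: the charges are IAO charges and the bond orders are of Wiberg's kind, in the IAO basis, at B3LYP-D3(BJ)/def2-SVP. For the forming bond, C3-O2 has covered 59% of the way to its product bond order at the transition state. For the bond from C5 to the oxygen, C5-O2 has covered 70% of the way to its product bond order. For the carbon-carbon bond of the ring, C1-C3 has covered 32% of the way to its product bond order. Over the whole set, on average the three forming and breaking bonds stand at 54% of their change in bond order. On the look of the saddle point, the blind forecast that the transition state would be central holds: this is a central transition state.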